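`O=[c:4]1[o:5][n:7][c:3](-[c:2]2ccc(Br)s2)[o:6]1`

C4 carries a carbonyl oxygen and stands between the ring oxygens O5 and O6, N7 is bonded to O5 and to C3, and C3 carries a thiophene ring through its carbon C2. That thiophene ring has a bromine on the other carbon next to sulfur. Drawn as a reaction, this is `O=[c:4]1[o:5][n:7][c:3](-[c:2]2ccc(Br)s2)[o:6]1>>O=[C:4]=[O:5].Brc1cc[c:2]([N:7]=[C:3]=[O:6])s1`. As drawn, from left to right, this step is a loss of carbon dioxide from a dioxazolone to an isocyanate (the Lossen type). As drawn, C2-N7 forms, and C2-C3, N7-O5 and C4-O6 break. C4 and O5 leave with the carbonyl oxygen as carbon dioxide, and N7, C3 and O6 make up the isocyanate group on C2.

The forecaster reasoned that the path would begin with stretching of the weak N7-O5 bond coupled to C4-O6. Carbon dioxide should then depart readily and leave an electron-poor nitrogen next to C3. The breaking of C2-C3 should lag behind this ring cleavage, with the thiophene ring moving over to N7 only once the nitrogen had lost its oxygen partner. The forecaster assumed that the sulfur of the thiophene ring would ease this shift and spare it a second barrier. One transition state with two recognisable stages was expected, loss of carbon dioxide and then migration. The transition state should lie roughly midway between reactant and isocyanate. The forecaster judged the height of the barrier from the cost of breaking a nitrogen-oxygen bond with release of carbon dioxide.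

Unless something else is named, an energy here is an electronic energy at B3LYP-D3(BJ)/def2-SVP in the gas phase and a barrier is counted from the minimum at the reactant end of the path. By bond order is meant the Wiberg bond order in the IAO basis, by charge the IAO charge. Watch C2 and the ring atoms N7, O5, C4 and O6: 2% of the way along the stretch of the path in which the bonds change, the electronic energy at B3LYP-D3(BJ)/def2-SVP in the gas phase lies 11.5 kcal/mol above the minimum at the reactant end of the path; C2-N7 measures 2.36 Å (bond order 0.02), C2-C3 measures 1.48 Å (1.03), N7-O5 measures 1.47 Å (0.94), C4-O6 measures 1.53 Å (0.82).

Where does the transition state lie? 33% of the stretch of the path in which the bonds change lies before the transition state. How do C2-N7, C2-C3, N7-O5 and C4-O6 stand there? 33% of the way along the stretch of the path in which the bonds change, the electronic energy at B3LYP-D3(BJ)/def2-SVP in the gas phase lies 39.9 kcal/mol above the minimum at the reactant end of the path; C2-N7 measures 2.12 Å (bond order 0.19), C2-C3 measures 1.50 Å (0.90), N7-O5 measures 1.93 Å (0.36), C4-O6 measures 2.07 Å (0.23). The blind forecast that the transition state would be central holds: early or late is judged here by the bond orders: on average the four forming and breaking bonds have come 44% of their way at the transition state (early under 40%, late over 60%), which makes it central; the place on the way, in per cent of the stretch, is a second measure.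

How high is that barrier? One value is a barrier of 43.4 kcal/mol above the minimum at the reactant end of the path, in electronic energy at ωB97M-V/def2-TZVP//B3LYP-D3(BJ)/def2-SVP in the gas phase. The path's own value is a barrier of 39.9 kcal/mol above the minimum at the reactant end of the path, in electronic energy at B3LYP-D3(BJ)/def2-SVP in the gas phase. The blind forecast of 29.0 kcal/mol for the barrier in electronic energy above the minimum at the reactant end of the path at B3LYP-D3(BJ)/def2-SVP in the gas phase came out 10.9 kcal/mol too low.

Do the bonds change together or one after the other? The blind forecast that C4-O6 would change before C2-C3 along the path holds: along the path C4-O6 changes before C2-C3. Within the ring, C4-O6 has made half of its change by 18% of the stretch of the path in which the bonds change, and N7-O5 has made half of its change by 27% of that stretch. At C2, C2-N7 has made half of its change by 57% of that stretch, and C2-C3 has made half of its change by 66% of that stretch. On the shape of the profile, the blind forecast that the path would run in two stages does not hold: the path has a single stage.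

Further on, C2-N7 and C2-C3 are the bonds to read: 97% of the way along the stretch of the path in which the bonds change, the electronic energy at B3LYP-D3(BJ)/def2-SVP in the gas phase lies 13.2 kcal/mol below the minimum at the reactant end of the path; C2-N7 measures 1.43 Å (bond order 0.96), C2-C3 measures 2.02 Å (0.09), N7-O5 measures 2.72 Å (0.00), C4-O6 measures 2.58 Å (0.01). From the point at 97% of that stretch the energy has 31.2 kcal/mol yet to fall to the minimum at the product end of the path. The calculation gives a -44.4 kcal/mol reaction energy between the minima at the two ends of the path, in electronic energy at B3LYP-D3(BJ)/def2-SVP in the gas phase.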